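`OC[C:9]([CH2:4][O:3][CH:7]=[CH2:1])=[CH2:5]>>OC[C:9](=[CH2:4])[CH2:5][CH2:1][CH:7]=[O:3]`

`CCOC(=O)[C:9]([CH2:4][O:3][CH:7]=[CH2:1])=[CH2:5]>>CCOC(=O)[C:9](=[CH2:4])[CH2:5][CH2:1][CH:7]=[O:3]`

Taken from left to right as drawn, the one reaction is a Claisen-type [3,3]-sigmatropic rearrangement of an allyl vinyl or allyl aryl ether, sulfide or amine and so is the other.

The single change between the two structures is the group on C9: a hydroxymethyl group in the hydroxymethyl member, an ethoxycarbonyl group in the ethoxycarbonyl member. The left-hand side of each reaction is an open-chain ether. O3 links a vinyl unit, with C7 double-bonded to C1, to the methylene carbon C4. C4 is bonded to C9, and C9 carries a methylene end, C5, through a double bond. The right-hand side of each reaction is an open-chain aldehyde with C7 as its carbonyl carbon and a methylene end at C4. In both reactions the right-hand side has a new bond, C1-C5, and the bond O3-C4 is gone. C7-O3 rises to a double bond and C1-C7 drops to a single bond. C4-C9 rises to a double bond and C9-C5 drops to a single bond. On each side the changed group sits directly on C9, the atom shared by C4-C9 and C9-C5. That puts the group one atom away from C4 and from C5.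

Only the level changes; the reaction energies stay electronic and in the gas phase; lower means more negative or less positive, and a lower member is named only where the two differ by more than 1.0 kcal/mol; the same structures, those optimised at B3LYP-D3(BJ)/def2-SVP, are used at both levels; a reaction energy is, for both members, the difference between the reactant and the product, each at its lowest located minimum, left-hand side subtracted from right-hand side.

At B3LYP/def2-SVP the reaction energy of the hydroxymethyl member is -18.5 kcal/mol and that of the ethoxycarbonyl member -16.7 kcal/mol, so that the hydroxymethyl member lies 1.8 kcal/mol lower.

Taken at B3LYP-D3(BJ)/def2-SVP, the reaction energy is -20.1 kcal/mol in the hydroxymethyl member's case and -17.7 kcal/mol in the ethoxycarbonyl member's; the difference comes to 2.4 kcal/mol, and the lower value belongs to the hydroxymethyl member.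

The ethoxycarbonyl member's reaction energy less the hydroxymethyl member's equals the energy of an exchange on paper, in which the ethoxycarbonyl member's reaction runs forwards and the hydroxymethyl member's backwards.

On going from B3LYP/def2-SVP to B3LYP-D3(BJ)/def2-SVP the reaction energy of the hydroxymethyl member shifts by -1.6 kcal/mol, the one of the ethoxycarbonyl member by -1.0 kcal/mol; with its sign, the difference is +1.8 kcal/mol before and +2.4 kcal/mol after the change, 0.6 kcal/mol apart.

For 1,479 pairs from 1,517 reactions of the class, by size, reaction energies shift by 1.5 kcal/mol in the median and differences change by 0.7 kcal/mol; eight in ten differences change by no more than 1.5 kcal/mol; a lower member can be named at B3LYP/def2-SVP in 1,088 pairs: at B3LYP-D3(BJ)/def2-SVP the same member is lower in 931, the other in 5, and the call is too close in 152; this pair was itself counted.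

On a further pair from this class, no correction is applied: the difference at B3LYP/def2-SVP is taken over at B3LYP-D3(BJ)/def2-SVP, and eight times out of ten that misses by 1.5 kcal/mol or less; the lower member stays the lower in 931 of 1,088 pairs that can be ranked; one reaction energy alone shifts by 1.5 kcal/mol in the median, at least double the 0.7 kcal/mol of a difference; the counts compare one setting with the other and give no verdict on either level.

This pair: a change of 0.6 kcal/mol in the difference, within the 1.5 kcal/mol that covers eight pairs in ten; the ranking is the same both times: the hydroxymethyl member lies lower at B3LYP/def2-SVP and at B3LYP-D3(BJ)/def2-SVP.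

How often such an estimate holds was counted on some computed cases of the class; for further cases it may hold less often.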